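What can be said before any energy is known? Start with what is drawn: `C[Se@@:2](=[O:5])[C:6](C)([CH3:10])[CH2:9]CC(=O)C(F)(F)F`. The selenium atom carries a methyl group, a doubly bonded oxygen and a carbon with three further carbon neighbours. That carbon, C6, bears two methyl groups and a chain. The chain runs through two methylene groups to a ketone whose carbonyl carbon holds a trifluoromethyl group. Hydrogens therefore sit on all three carbons next to C6. The two methyl groups are drawn alike, so the choice lies between a methyl hydrogen and a hydrogen of the neighbouring methylene.

Which bonds have to change on each choice? Taking a methyl hydrogen gives `C[Se@@:2](=[O:5])[C:6](C)(CCC(=O)C(F)(F)F)[CH3:10]>>C[Se:2][OH:5].C[C:6](CCC(=O)C(F)(F)F)=[CH2:10]`. Here H10-O5 forms, H10-C10 breaks and C6-Se2 breaks, Se2-O5 drops to a single bond, and C10-C6 rises to a double bond. Taking the methylene hydrogen gives `C[Se@@:2](=[O:5])[C:6](C)(C)[CH2:9]CC(=O)C(F)(F)F>>C[Se:2][OH:5].C[C:6](C)=[CH:9]CC(=O)C(F)(F)F`. Here H9-O5 forms, H9-C9 breaks and C6-Se2 breaks, Se2-O5 drops to a single bond, and C9-C6 rises to a double bond. Both routes release `C[Se]O`. The drawings part only at the alkene: `C=C(C)CCC(=O)C(F)(F)F` on one route, `CC(C)=CCC(=O)C(F)(F)F` on the other.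

What could be argued from these drawings alone? The forecaster reasoned that the alkene from the methylene hydrogen would be trisubstituted and would be stabilised already at the transition state. It reasoned that the alkene from the methyl hydrogen would get less of that help. The forecaster argued that the trifluoromethyl ketone would draw electron density through the chain and make H9 a little more acidic. The forecaster thought that the chain on C9 would sit near a methyl group on C6 at some cost. The forecaster judged that the help at C9 would outweigh this cost. The forecaster expected that the methylene hydrogen path would have the lower barrier, and it guessed a definite size for the gap.

Unless something else is named, an energy here is an electronic energy at ωB97M-V/def2-TZVP on geometries from B3LYP-D3(BJ)/def2-SVP in the gas phase and a barrier is counted from the reactant at its lowest located minimum. On the order of the two barriers, the blind forecast that the methylene hydrogen path would have the lower barrier holds: the barrier in electronic energy above the reactant at its lowest located minimum at ωB97M-V/def2-TZVP//B3LYP-D3(BJ)/def2-SVP in the gas phase on the methylene hydrogen path, 25.3 kcal/mol, is lower than that on the methyl hydrogen path, 27.8 kcal/mol. The blind forecast of 1.5 kcal/mol for the gap by which the methylene hydrogen path would lie below the other, both barriers taken in electronic energy above the reactant at its lowest located minimum at ωB97M-V/def2-TZVP//B3LYP-D3(BJ)/def2-SVP in the gas phase, came out 1.0 kcal/mol too small, which counts as a hit.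

How wide is the gap when stated on its own? The barrier in electronic energy above the reactant at its lowest located minimum at ωB97M-V/def2-TZVP//B3LYP-D3(BJ)/def2-SVP in the gas phase of the methylene hydrogen path lies 2.5 kcal/mol below that of the methyl hydrogen path. What may be said of the fork on these figures? The methylene hydrogen path is favoured over the methyl hydrogen path, of the paths computed.

A barrier leaves open what the atoms are doing at the top of it. What has to be known next is where each moving atom stands, and how far each bond has changed. Bond orders are Wiberg bond orders in the IAO basis, at B3LYP-D3(BJ)/def2-SVP. Start with H10. The optimised structure has H10-O5 at 1.30 Å and H10-C10 at 1.31 Å and C6-Se2 at 2.59 Å at the transition state of the methyl hydrogen path. Do such distances place the hydrogen midway in terms of bonding as well? H10-O5 has made 46% of its change in bond order, and H10-C10 has made 47% of its change in bond order. H10-O5, H10-C10 and C6-Se2 are about equally far along at the transition state of the methyl hydrogen path.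

Then the same questions for H9. In the calculation the structure has H9-O5 at 1.33 Å and H9-C9 at 1.28 Å and C6-Se2 at 2.56 Å at the transition state of the methylene hydrogen path. And the bond orders? H9-O5 has made 44% of its change in bond order, and H9-C9 has made 46% of its change in bond order. H9-C9 and H9-O5 are about equally far along at the transition state of the methylene hydrogen path.

Do the two saddle points differ at the selenium end? The two paths are about the same in the C6-Se2 distance and the share of its change in bond order that C6-Se2 has made, all at the transition state. And where does each saddle point stand along its own path? The transition state is central in both paths.

The two alkenes remain to be asked about, each with its partner and all of them apart. The reaction energy in electronic energy between the separate, relaxed molecules of the two sides at ωB97M-V/def2-TZVP//B3LYP-D3(BJ)/def2-SVP in the gas phase on the methyl hydrogen path, 3.0 kcal/mol, and that on the methylene hydrogen path, 2.2 kcal/mol, are about the same.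

One check remains: the same two barriers from the geometry calculation itself. The barrier in electronic energy above the reactant at its lowest located minimum at B3LYP-D3(BJ)/def2-SVP in the gas phase on the methyl hydrogen path, 19.2 kcal/mol, is higher than that on the methylene hydrogen path, 16.9 kcal/mol.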